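Bonds to make in `C/[N+:8]([CH2-:9])=[CH:6]/[C:2](C)=[O:1].CC[C:10]#[CH:5]>>CC[C:10]1=[CH:5][CH2:9][N:8](C)[C@@H:6]1[C:2](C)=[O:1]`: C6-C10 and C9-C5; no atom is lost from either molecule. The step drawn here, read from left to right, is a 1,3-dipolar cycloaddition of an azomethine ylide to an alkyne.

Left side, first molecule: `C/[N+:8]([CH2-:9])=[CH:6]/[C:2](C)=[O:1]`, the ylide. N8 carries a methyl group, a formal plus charge, a double bond to C6 and a single bond to C9, and C9 is a methylene end with the formal minus charge. C6 has one hydrogen and an acetyl group, attached through the carbonyl carbon C2, with O1 on it. Second molecule: `CC[C:10]#[CH:5]`, butyne with its triple bond at the chain end. C5 is the terminal alkyne carbon and has one hydrogen; C10 has the ethyl group. Right side: `CC[C:10]1=[CH:5][CH2:9][N:8](C)[C@@H:6]1[C:2](C)=[O:1]`. This product is a neutral five-membered ring with one nitrogen and one carbon-carbon double bond. The new C6-C10 bond joins the acetyl-bearing carbon to the ethyl-bearing alkyne carbon, and the new C9-C5 bond joins the methylene end to the terminal alkyne carbon. Gone are the third bond between C10 and C5, now double-bonded, the second bond between N8 and C6, now single-bonded, and both formal charges. C6 now has four different groups and is drawn with one fixed configuration.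

The energies are electronic, in the gas phase; the geometries come from B3LYP-D3(BJ)/def2-SVP and stay the same at both levels; a reaction energy is the difference between the separate, relaxed molecules of the two sides. For this step the calculation gives a reaction energy of -66.5 kcal/mol at M06-2X/def2-TZVP and of -71.4 kcal/mol at ωB97M-V/def2-TZVP: the reaction energy shifts by -4.9 kcal/mol. Among the 482 steps counted for this class, the median shift is -5.5 kcal/mol and eight of ten fall between -6.7 kcal/mol and -4.3 kcal/mol; this step, one of those counted, lies inside that span. As to a further step of the class, the class's rule gives that step's reaction energy at ωB97M-V/def2-TZVP as the one at M06-2X/def2-TZVP less 5.5 kcal/mol, allowing 1.2 kcal/mol (how far that span reaches from its median); such a margin covers the move from one level to the other and says nothing of the error left at the second. This step by the rule: -66.5 kcal/mol less 5.5 kcal/mol comes to -72.0 kcal/mol; the calculation at ωB97M-V/def2-TZVP has -71.4 kcal/mol; the two values lie 0.6 kcal/mol apart, inside the margin.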